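`CC(C)[C@@:9](C)([CH3:5])[S@@:7](C)=[O:8]`

How do H5-O8, H5-C5 and C9-S7 change in `CC(C)[C@@:9](C)([CH3:5])[S@@:7](C)=[O:8]>>CC(C)[C:9](C)=[CH2:5].C[S:7][OH:8]`?

As drawn, from left to right, this step is a sulfoxide syn elimination.

Let us take the bonds one at a time. H5-O8 is the new bond on the product side, while H5-C5 and C9-S7 are gone from it. H5 passes from C5 to O8, and C5-C9 rises to a double bond. The sulfur-oxygen link is drawn double on the left and single on the right. On the left stands one molecule, the sulfoxide. Its sulfur, S7, carries a methyl group, the oxygen O8 and the carbon C9. C9 carries S7, C5, a methyl group of its own and an isopropyl group, and C5 is a methyl carbon with H5 among its three hydrogens. On the right stand two molecules. One is an alkene of six carbons, with C5 as its methylene end and with the methyl and isopropyl groups on C9. The other is methanesulfenic acid, in which S7 carries its methyl group and O8, and O8 carries the former H5.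

Only the level of the energy changes: the geometries are those of B3LYP-D3(BJ)/def2-SVP; electronic energies in the gas phase are used throughout; by reaction energy is meant the difference between the separate, relaxed molecules of the two sides.

This step's reaction energy is 12.0 kcal/mol at B3LYP-D3(BJ)/def2-SVP and 17.4 kcal/mol at ωB97M-V/def2-TZVP: the reaction energy shifts by +5.4 kcal/mol.

Within the class, over 87 counted steps, shifts run from +4.6 kcal/mol to +7.3 kcal/mol in eight cases of ten, with a median of +6.2 kcal/mol; among those counted, this step lies inside that span.

For a further step of this class, add 6.2 kcal/mol to its reaction energy at B3LYP-D3(BJ)/def2-SVP to estimate the one at ωB97M-V/def2-TZVP, usually to within 1.6 kcal/mol, as far as that span reaches from the median; it is the shift's spread that the margin measures: how near either level comes to the true value is another matter.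

Worked on this step, 12.0 kcal/mol plus 6.2 kcal/mol makes 18.2 kcal/mol, against 17.4 kcal/mol at ωB97M-V/def2-TZVP, 0.8 kcal/mol away, inside the margin.

How often such an estimate holds was counted on some computed cases of the class; for further cases it may hold less often.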